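Around the reacting atoms of `C/C(C1OCCO1)=[C:8]1/[CH2:5][C:9](=O)[O:3]1>>CC(C1OCCO1)=[C:8]=[CH2:5].O=[C:9]=[O:3]` stand a ring carbonyl group, a ring methylene group and an exocyclic alkene. As drawn, from left to right, this step is a loss of carbon dioxide from a 4-alkylidene beta-lactone to an allene. The reactant `C/C(=[C:8]1/[CH2:5][C:9](=O)[O:3]1)C1OCCO1` contains a four-membered ring closed by O3, C9, C5 and C8. C9 is the carbonyl carbon of this ring: it carries an exocyclic oxygen by a double bond and is joined to the ring oxygen O3 and to the methylene carbon C5. C5 bears two hydrogens and links C9 to C8. C8 bears O3 and C5 and is double-bonded to a carbon outside the ring, and that carbon carries a methyl group and a dioxolane ring, attached through the carbon between its two oxygens. Two ring bonds break, C5-C9 and O3-C8, on opposite sides of the ring. C5-C8 rises to a double bond, and so does C9-O3. The products are carbon dioxide `O=[C:9]=[O:3]`, in which C9 bears two doubly bonded oxygens, and the allene `[CH2:5]=[C:8]=C(C)C1OCCO1`, in which C8 carries two double bonds and C5 is a terminal methylene. Counted from the reactant at its lowest located minimum: electronic energies, gas phase, geometries from B3LYP-D3(BJ)/def2-SVP throughout. At B3LYP/def2-SVP this step's barrier is 46.9 kcal/mol, at B3LYP-D3(BJ)/def2-SVP 46.4 kcal/mol: a move by -0.5 kcal/mol. Of its class 60 steps are computed alike: for them that move has a median of -0.8 kcal/mol, and eight of ten lie between -1.4 kcal/mol and -0.4 kcal/mol: this step lies inside that span. For a next step computed alike expect the barrier at B3LYP-D3(BJ)/def2-SVP within 0.6 kcal/mol of its barrier at B3LYP/def2-SVP plus the class's median: of the steps counted, eight of ten or more bear that out. This step's own barriers, 46.9 kcal/mol at B3LYP/def2-SVP and 46.4 kcal/mol at B3LYP-D3(BJ)/def2-SVP, differ by 0.5 kcal/mol; once the median is added the distance is 0.3 kcal/mol (the sum: 46.1 kcal/mol): within the allowance. The 60 steps counted include this step.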